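Which bonds have to be made and which broken in `CC[CH:3]=[C:4]=O.Fc1cc(F)cc([CH:7]=[O:5])c1>>CC[C@@H:3]1[C:4](=O)[O:5][C@@H:7]1c1cc(F)cc(F)c1`?

Two bonds have to be made, C3-C7 and C4-O5. The bonds that give something up are double bonds: C3-C4 drops to a single bond, and C7-O5 drops to a single bond.

The step drawn here, read from left to right, is a [2+2] cycloaddition of a ketene with a carbonyl compound to a beta-lactone.

Start with the left-hand molecule, the ketene. Its heavy-atom chain runs from an ethyl group to C3, then to C4, then to an oxygen atom that carries no label. C3 holds the ethyl group and one hydrogen. C4 has no hydrogen, and it is double-bonded both to C3 and to that unlabelled oxygen. The partner is an aromatic aldehyde. Its carbonyl carbon C7 holds one hydrogen and is joined to a benzene ring, and O5 is the carbonyl oxygen. That ring carries two fluorine atoms, each meta to the ring carbon bonded to C7.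

On the right of the arrow stands one molecule, the beta-lactone. Its four-membered ring is made of C3, C4, O5 and C7. In it, C4 is the carbonyl carbon of an ester group, with a double bond to the unlabelled oxygen and a single bond to O5. C3 and C7 each have four different substituents, and the drawing gives each of them a defined configuration.

The energies are electronic, in the gas phase; reaction energies are differences between the separate, relaxed molecules of the two sides; only the level of the energy changes: the geometries are those of B3LYP-D3(BJ)/def2-SVP. For this step the calculation gives a reaction energy of -30.7 kcal/mol at M06-2X/def2-TZVP and of -32.7 kcal/mol at ωB97M-V/def2-TZVP: a shift of -2.0 kcal/mol. For this class (383 counted steps), the same change of level shifts the reaction energy by -1.7 kcal/mol in the median, by -2.2 kcal/mol to -1.2 kcal/mol in eight of ten; this step is among those counted and lies inside that span. With a further step of this class in hand, the estimate of the reaction energy at ωB97M-V/def2-TZVP is the value at M06-2X/def2-TZVP less 1.7 kcal/mol, give or take 0.5 kcal/mol, that span's farthest reach from its median; what the margin covers is the shift's spread among the counted steps, not the error of either level. Applied to this step, the rule turns -30.7 kcal/mol into -32.4 kcal/mol (less 1.7 kcal/mol); at ωB97M-V/def2-TZVP the calculation gives -32.7 kcal/mol, a gap of 0.3 kcal/mol, inside the margin.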